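`CC(=O)[CH:8]=[N+:9]=[N-:3].CC(C)(C)C[C:6]#[CH:2]`

Notes for later. Start with the drawing. C8 is the diazo carbon: it carries an acetyl group and one hydrogen, and it is bonded to N9, which is bonded in turn to the terminal N3. N9 has the formal plus charge, N3 the formal minus. In the other partner, C6 and C2 are the two alkyne carbons. C6 carries a methylene group, and that methylene carries a tert-butyl group; C2 carries only a hydrogen.

The reaction as drawn: `CC(=O)[CH:8]=[N+:9]=[N-:3].CC(C)(C)C[C:6]#[CH:2]>>CC(=O)[C@H:8]1[N:9]=[N:3][CH:2]=[C:6]1CC(C)(C)C`. As drawn, from left to right, this step is a 1,3-dipolar cycloaddition of a diazo compound to an alkyne.

Reading the two sides against each other, C8-C6 forms and N3-C2 forms, and those are the two new bonds. In the product as drawn, C8 is joined to N9 by a single bond, N9 to N3 by a double bond, and C6 to C2 by a double bond. The product as drawn holds a five-membered ring. Going round it: C8, N9, N3, C2, C6. C8 still bears the acetyl group and its hydrogen, and C6 still bears the side chain.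

Conventions for all that comes now. The setting, unless another is named: electronic energy, B3LYP-D3(BJ)/def2-SVP, the gas phase, with a barrier measured from the complex of the two partners. The bond orders are of Wiberg's kind, in the IAO basis.

The pairs to watch are C8 with C6 and N3 with C2. In the calculation, 25% of the way along the stretch of the path in which the bonds change, the electronic energy at B3LYP-D3(BJ)/def2-SVP in the gas phase lies 21.1 kcal/mol above the complex of the two partners; C8-C6 measures 2.39 Å (bond order 0.19), N3-C2 measures 2.26 Å (0.22).

Where does the transition state lie? The transition state lies at 35% of the stretch of the path in which the bonds change. How high is it? The calculation has a barrier that comes to 22.3 kcal/mol in electronic energy above the complex of the two partners at B3LYP-D3(BJ)/def2-SVP in the gas phase, and beside that stands a barrier that comes to 25.2 kcal/mol in electronic energy above the complex of the two partners at ωB97M-V/def2-TZVP//B3LYP-D3(BJ)/def2-SVP in the gas phase. How far have the two forming bonds come there? Early or late is judged here by the bond orders: on average the two forming bonds have come 29% of their way at the transition state (early under 40%, late over 60%), which makes it early; the place on the way, in per cent of the stretch, is a second measure. Which of C8-C6 and N3-C2 has come further at that saddle point? N3-C2 and C8-C6 are about equally far along at the transition state.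

Do C8-C6 and N3-C2 change together along the path, or one after the other? Along the path C8-C6 and N3-C2 change together. At which point of the stretch has each of them covered the middle of its change? C8-C6 has made half of its change by 50% of the stretch of the path in which the bonds change, and N3-C2 has made half of its change by 52% of that stretch. The path has a single stage.

Look again at C8-C6 and N3-C2. Here, 99% of the way along the stretch of the path in which the bonds change, the electronic energy at B3LYP-D3(BJ)/def2-SVP in the gas phase lies 30.2 kcal/mol below the complex of the two partners; C8-C6 measures 1.57 Å (bond order 0.96), N3-C2 measures 1.52 Å (1.05).

From the point at 99% of that stretch the energy has 7.7 kcal/mol yet to fall to the minimum at the product end of the path. The step as a whole has a reaction energy of -37.9 kcal/mol in electronic energy between the minima at the two ends of the path at B3LYP-D3(BJ)/def2-SVP in the gas phase.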